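A: Start with `C/[C:6](N)=[C:9](\O)[CH:3]=[O:2]`. C6 carries a methyl group and an amino group. C9 carries a hydroxyl group and is joined to the aldehyde carbon C3, which is double-bonded to O2.

B: And the product?

A: `C[C:6]1(N)[CH:3]2[O:2][C:9]21O`. C6-C3 forms and C9-O2 forms. C9-C6 drops to a single bond, and C3-O2 drops to a single bond. The product holds two three-membered rings that share the bond between C3 and C9, one all carbon and one with oxygen. The four reacting atoms make a ring of four in the transition state.

B: What would one say from the structures alone?

A: A forecaster expected a very high barrier. It reasoned that two double bonds adding to each other in a closed array of four centres should be electronically disfavoured. It thought that the bicyclic product would lie high in energy. The forecaster argued that the amino and hydroxyl groups would stabilise the open chain, and that this would widen the gap.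

B: And the sequence of the two new bonds?

A: The forecaster pictured the amino lone pair pushing electron density through C6 toward C9 and O2. It reasoned that O2 would swing onto C9 to build the oxygen ring before C6 and C3 closed the carbon ring. The forecaster expected a single saddle point with the second closure on its product side, so the path should run in two stages. It thought that a high-lying product should make the transition state late.

B: Then let us walk the path. Conventions?

A: For all that comes, energies are given in electronic energy at B3LYP-D3(BJ)/def2-SVP in the gas phase, unless something else is named, and a barrier is counted from the minimum at the reactant end of the path. Also, bond orders are Wiberg bond orders in the IAO basis.

B: Where do the two pairs of atoms stand at the start of the stretch?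

A: The calculation gives this much: at 1% of the stretch of the path in which the bonds change the electronic energy at B3LYP-D3(BJ)/def2-SVP in the gas phase is 51.2 kcal/mol above the minimum at the reactant end of the path, with C6-C3 at 2.22 Å (bond order 0.11), C9-O2 at 2.24 Å (0.11).

B: Look next at the top. How high is it?

A: The calculation gives a 94.5 kcal/mol barrier in electronic energy above the minimum at the reactant end of the path at B3LYP-D3(BJ)/def2-SVP in the gas phase. The second level gives a 92.1 kcal/mol barrier in electronic energy above the minimum at the reactant end of the path at ωB97M-V/def2-TZVP//B3LYP-D3(BJ)/def2-SVP in the gas phase.

B: Against the estimate?

A: On the height, the blind forecast of 60.0 kcal/mol for the barrier in electronic energy above the minimum at the reactant end of the path at B3LYP-D3(BJ)/def2-SVP in the gas phase came out 34.5 kcal/mol too low.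

B: Where on the stretch does that top lie?

A: By the calculation, the transition state lies at 50% of the stretch of the path in which the bonds change. On the position, the blind forecast that the transition state would be late does not hold: judged by how far the bond changes have come, the transition state is central.

B: Which of the two new bonds has come further there?

A: By the bond orders, at the transition state, C9-O2 is less advanced than C6-C3. On the sequence along the whole path, the blind forecast that C9-O2 would change before C6-C3 along the path is one that the bond orders lean against: they put C6-C3 ahead, though the lead is not wide enough on every measure for a firm call.

B: Is there any division of the path into parts?

A: On the shape, the forecast that the path would run in two stages does not hold: along the path the bonds change in one stage.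

B: Then the product end. What do the two closed rings look like there, and what is the energy?

A: The calculation finds that at 98% of the stretch of the path in which the bonds change the electronic energy at B3LYP-D3(BJ)/def2-SVP in the gas phase is 74.9 kcal/mol above the minimum at the reactant end of the path, with C6-C3 at 1.56 Å (bond order 0.88), C9-O2 at 1.56 Å (0.80).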